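`CCC(=O)/[CH:5]=[S+:4]/[O-:1].COC(=O)[C:7]#[C:6]C(F)(F)F`

Bonds to make: C5-C6 and O1-C7, in `CCC(=O)/[CH:5]=[S+:4]/[O-:1].COC(=O)[C:7]#[C:6]C(F)(F)F>>CCC(=O)[C@@H:5]1[S:4][O:1][C:7](C(=O)OC)=[C:6]1C(F)(F)F`. Nothing on the drawing breaks outright, but C5-S4 drops to a single bond, and C6-C7 starts triple and ends as a double bond. C5 carries the acyl group and its hydrogen, C6 the trifluoromethyl group and C7 the ester group. The formal charges sit on S4 and O1 at the start and are gone in the product, which holds a five-membered ring of C5, S4, O1, C7 and C6.

As drawn, from left to right, this step is a 1,3-dipolar cycloaddition of a sulfine (a thiocarbonyl oxide) to an alkyne. This sulfine has two forms, and this step starts from the one with the larger group on carbon across from the oxygen; its barrier and reaction energy count from that form alone.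

The saddle point and the minima on both sides were optimised at B3LYP-D3(BJ)/def2-SVP in the gas phase, and every other level here is a single point on those geometries. At the saddle point the reacting atoms form a ring of five atoms. Open questions for these notes: how high does this saddle point stand above the separated molecules? What number does each of the other levels attach to the very same structures? How far apart do those numbers lie?

The setting, unless another is named: electronic energy, B3LYP-D3(BJ)/def2-SVP, the gas phase, with a barrier measured from the separated molecules. The geometry's own level gives the step a barrier of 5.5 kcal/mol above the separated molecules, in electronic energy at B3LYP-D3(BJ)/def2-SVP in the gas phase. My order from here on: the other basis set first, then the two remaining levels. The first single point on those structures brings a barrier of 5.5 kcal/mol above the separated molecules, in electronic energy at B3LYP-D3(BJ)/6-31G(d)//B3LYP-D3(BJ)/def2-SVP in the gas phase. The next single point assigns the step a barrier of 13.7 kcal/mol above the separated molecules, in electronic energy at ωB97X-D/6-311+G(d,p)//B3LYP-D3(BJ)/def2-SVP in the gas phase. The last one ends on a barrier of 16.4 kcal/mol above the separated molecules, in electronic energy at ωB97M-V/def2-TZVP//B3LYP-D3(BJ)/def2-SVP in the gas phase.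

Now the two ends of the step, product against reactants, in the same order. The geometry's own level returns a reaction energy that comes to -69.6 kcal/mol between the separate, relaxed molecules of the two sides, in electronic energy at B3LYP-D3(BJ)/def2-SVP in the gas phase. The first single point has a reaction energy that comes to -67.4 kcal/mol between the separate, relaxed molecules of the two sides, in electronic energy at B3LYP-D3(BJ)/6-31G(d)//B3LYP-D3(BJ)/def2-SVP in the gas phase. The next one brings a reaction energy that comes to -65.3 kcal/mol between the separate, relaxed molecules of the two sides, in electronic energy at ωB97X-D/6-311+G(d,p)//B3LYP-D3(BJ)/def2-SVP in the gas phase. The last one gives a reaction energy that comes to -58.4 kcal/mol between the separate, relaxed molecules of the two sides, in electronic energy at ωB97M-V/def2-TZVP//B3LYP-D3(BJ)/def2-SVP in the gas phase.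

Back to the saddle point, and to how far each barrier lies from the geometry's own level, once more in the same order. Taking the other basis set, in electronic energy in the gas phase, the change from B3LYP-D3(BJ)/def2-SVP to B3LYP-D3(BJ)/6-31G(d)//B3LYP-D3(BJ)/def2-SVP moves the barrier, counted from the separated molecules, by 0.0 kcal/mol: the two values count as about the same. Second in line, in electronic energy in the gas phase, the change from B3LYP-D3(BJ)/def2-SVP to ωB97X-D/6-311+G(d,p)//B3LYP-D3(BJ)/def2-SVP raises the barrier, counted from the separated molecules, by 8.2 kcal/mol. Third, in electronic energy in the gas phase, the change from B3LYP-D3(BJ)/def2-SVP to ωB97M-V/def2-TZVP//B3LYP-D3(BJ)/def2-SVP raises the barrier, counted from the separated molecules, by 10.9 kcal/mol.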